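`Cl[C:5]1=[CH:7][CH:6]=[CH:4]C1.O=C/[CH:8]=[CH:1]/Cl`

Bonds to keep straight: C5-C8 forms and C4-C1 forms. Inside the diene, C5-C7 drops to a single bond and C6-C4 drops to a single bond, while C7-C6 rises to a double bond. In the other molecule, C8-C1 drops to a single bond.

The diene is `Cl[C:5]1=[CH:7][CH:6]=[CH:4]C1`, a five-membered carbocycle with chlorine on C5 and a methylene group linking C5 and C4. Its partner is `O=C/[CH:8]=[CH:1]/Cl`: C8 bears the aldehyde group, C1 bears chlorine. The product `O=C[C@H:8]1[C@:5]2(Cl)C[C@@H:4]([CH:6]=[CH:7]2)[C@@H:1]1Cl` is bicyclic, with the methylene group as the bridge and C5 now carrying chlorine, C8, C7 and the bridge carbon. At the saddle point the reacting atoms C5, C7, C6, C4, C1 and C8 form a ring of six atoms; the approach is endo and the diene is s-cis.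

Note on the method before any energy: the level is B3LYP-D3(BJ)/def2-SVP in the gas phase and the energies are given in electronic energy, unless something else is named; a barrier is counted from the separated molecules. The saddle point and the minima on both sides were optimised there, and every other level is a single point on those structures.

How high is the barrier at the geometry's own level, and what does the step release? The optimised structures give a barrier in electronic energy above the separated molecules at B3LYP-D3(BJ)/def2-SVP in the gas phase that comes to 6.4 kcal/mol. Alongside it stands a reaction energy of -28.2 kcal/mol in electronic energy between the separate, relaxed molecules of the two sides at B3LYP-D3(BJ)/def2-SVP in the gas phase.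

What does the dispersion term contribute? With the term left out, the calculation finds a barrier in electronic energy above the separated molecules at B3LYP/def2-SVP//B3LYP-D3(BJ)/def2-SVP in the gas phase that comes to 17.5 kcal/mol. Said directly, at B3LYP-D3(BJ)/def2-SVP, in electronic energy, the D3(BJ) dispersion term lowers the barrier, counted from the separated molecules, by 11.1 kcal/mol.

Next question: what comes out with the other basis set and the same functional? The single points yield a barrier in electronic energy above the separated molecules at B3LYP-D3(BJ)/def2-TZVP//B3LYP-D3(BJ)/def2-SVP in the gas phase that comes to 11.5 kcal/mol. As a shift, going from B3LYP-D3(BJ)/def2-SVP to B3LYP-D3(BJ)/def2-TZVP//B3LYP-D3(BJ)/def2-SVP, in electronic energy in the gas phase, raises the barrier, counted from the separated molecules, by 5.1 kcal/mol. The reaction energy there is a reaction energy of -20.5 kcal/mol in electronic energy between the separate, relaxed molecules of the two sides at B3LYP-D3(BJ)/def2-TZVP//B3LYP-D3(BJ)/def2-SVP in the gas phase.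

Two levels remain. One of them has a barrier in electronic energy above the separated molecules at M06-2X/def2-TZVP//B3LYP-D3(BJ)/def2-SVP in the gas phase that comes to 13.1 kcal/mol, and going from B3LYP-D3(BJ)/def2-SVP to M06-2X/def2-TZVP//B3LYP-D3(BJ)/def2-SVP, in electronic energy in the gas phase, raises the barrier, counted from the separated molecules, by 6.8 kcal/mol. Its companion number is a reaction energy of -27.3 kcal/mol in electronic energy between the separate, relaxed molecules of the two sides at M06-2X/def2-TZVP//B3LYP-D3(BJ)/def2-SVP in the gas phase.

For the remaining level I note a barrier in electronic energy above the separated molecules at ωB97X-D/def2-TZVP//B3LYP-D3(BJ)/def2-SVP in the gas phase that comes to 15.8 kcal/mol, and going from B3LYP-D3(BJ)/def2-SVP to ωB97X-D/def2-TZVP//B3LYP-D3(BJ)/def2-SVP, in electronic energy in the gas phase, raises the barrier, counted from the separated molecules, by 9.5 kcal/mol. For the product side this level has a reaction energy of -27.3 kcal/mol in electronic energy between the separate, relaxed molecules of the two sides at ωB97X-D/def2-TZVP//B3LYP-D3(BJ)/def2-SVP in the gas phase.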